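How close can somebody who sees only the drawn structures come to the barrier and the transition state of this step?

Let us begin with what the forecaster could see, and what it could not. It had the two structures, the bonds that change, the level, the medium and the question being asked. It had no number of the calculation, and that is the whole point of the comparison. The step as drawn is `C[C:3](=O)[C@:1]1(C)[CH:4]=[CH:5][C:7](c2ncco2)=[CH:8]1>>C[C:3](=O)[C@@H:8]1[C:1](C)=[CH:4][CH:5]=[C:7]1c1ncco1`.

Read the left side slowly. The reactant holds a five-membered carbon ring with an oxazole ring attached to it. C1 is the saturated ring carbon: it bears a methyl group and an acetyl group, and C3 is the carbonyl carbon of that acetyl group. C1 is bonded to C4 and to C8. C4 is doubly bonded to C5, C5 is singly bonded to C7, C7 is doubly bonded to C8, and the oxazole ring is attached to C7. Now read the right side. C3 is bonded to C8, which still bears a hydrogen, and C1 keeps its methyl group. So C3-C8 forms and C3-C1 breaks. In the ring, C1-C4 and C7-C5 each rise to a double bond, while C8-C7 and C5-C4 each drop to a single bond.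

As drawn, from left to right, this step is a [1,5]-sigmatropic shift of an acyl group around a cyclopentadiene ring.

What did the forecaster make of this? The forecaster pictured C3 bridging the ring edge, partly bonded to C1 and C8 at once. It reasoned that an acyl carbon should migrate well because its carbonyl could accept electron density from the ring. The forecaster expected the bridge to gain a stabilizing charge-transfer character, and it thought this would put the barrier lower than for an alkyl group on the same ring. The forecaster argued that both partial bonds could then stay well stretched. The forecaster judged the product to be somewhat more stable than the reactant, and it inferred that the breaking bond C3-C1 should be stretched slightly less than the forming bond C3-C8. It concluded that the transition state should be central. The forecaster guessed a value for each of the two lengths and one for the barrier.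

Now we leave the drawing and go to the calculation, one question at a time. Take the two bonds at the heart of the step, beginning with the one that breaks.

The breaking bond starts from a C3-C1 distance of 1.56 Å at the reactant end of the path and stands at a C3-C1 distance of 1.93 Å at the transition state. The forecast of 2.15 Å for C3-C1 is 0.22 Å longer than the calculated value.

Measured from its own end, the forming bond shows a C3-C8 distance of 1.55 Å at the product end of the path and a C3-C8 distance of 1.93 Å at the transition state. The forecast of 2.25 Å for C3-C8 is 0.32 Å longer than the calculated value. C3-C8 at the transition state, 1.93 Å, and C3-C1, 1.93 Å, are about the same.

The optimised transition state shows a single imaginary frequency of 496i cm-1. Of the stretching of the two forming and breaking bonds in the imaginary mode, C3-C8 makes up 50%; of the stretching of the two forming and breaking bonds in the imaginary mode, C3-C1 makes up 50%.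

Next question: how far has each bond come? The bond orders are of Wiberg's kind, in the IAO basis and the charges are IAO charges, at B3LYP-D3(BJ)/def2-SVP. The two bonds of the shift show C3-C8 with a bond order of 0.40 at the transition state and C3-C1 with a bond order of 0.42. Around the ring stand C1-C4 with a bond order of 1.28 and C7-C5 with a bond order of 1.32. Beside them stand C8-C7 with a bond order of 1.30 and C5-C4 with a bond order of 1.49. C3-C8 has made 42% of its change in bond order, and C3-C1 has made 54% of its change in bond order. The two forming and breaking bonds have made 48% of their change in bond order on average. The blind forecast that the transition state would be central holds: this is a central transition state. Along the path the bonds change in one stage.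

That leaves the energy. Unless the sentence names something else, read every energy as free energy (low modes after Grimme, 1 M) at ωB97M-V/def2-TZVP on geometries from B3LYP-D3(BJ)/def2-SVP in the gas phase and every barrier as measured from the reactant at its lowest located minimum. The step carries a reaction energy of -4.6 kcal/mol between the reactant and the product, each at its lowest located minimum, in free energy (low modes after Grimme, 1 M) at ωB97M-V/def2-TZVP//B3LYP-D3(BJ)/def2-SVP in the gas phase.

Next, what the surroundings do to the climb. Going from the gas phase to the SMD (solvation model based on density) continuum model of acetonitrile at B3LYP-D3(BJ)/def2-SVP, in electronic energy, moves the barrier, counted from the reactant at its lowest located minimum, by 0.4 kcal/mol: the two values count as about the same. Going from the gas phase to the SMD (solvation model based on density) continuum model of toluene at B3LYP-D3(BJ)/def2-SVP, in electronic energy, moves the barrier, counted from the reactant at its lowest located minimum, by 0.2 kcal/mol: the two values count as about the same.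

Now the height itself, across the methods. On the geometries optimised at B3LYP-D3(BJ)/def2-SVP, the saddle point's and those of the minima on both sides, the barrier in free energy (low modes after Grimme, 1 M) above the reactant at its lowest located minimum in the gas phase comes to 17.3 kcal/mol at B3LYP-D3(BJ)/def2-SVP, 17.3 kcal/mol at B3LYP/6-31G(d), 15.9 kcal/mol at PBE0-D3(BJ)/def2-SVP, 19.8 kcal/mol at ωB97X-D/def2-TZVP and 20.4 kcal/mol at ωB97M-V/def2-TZVP. The blind forecast of 22.0 kcal/mol for the barrier in free energy (low modes after Grimme, 1 M) above the reactant at its lowest located minimum at ωB97M-V/def2-TZVP//B3LYP-D3(BJ)/def2-SVP in the gas phase lies 1.6 kcal/mol over the calculated value and counts as a hit.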